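`N#C[C:9]([CH:4]=[CH2:2])=[CH2:7].O=C(C(F)(F)F)[CH:8]=[CH2:5]>>N#C[C:9]1=[CH:4][CH2:2][CH2:5][C@@H:8](C(=O)C(F)(F)F)[CH2:7]1`

`C[C:9]([CH:4]=[CH2:2])=[CH2:7].O=C(C(F)(F)F)[CH:8]=[CH2:5]>>C[C:9]1=[CH:4][CH2:2][CH2:5][C@@H:8](C(=O)C(F)(F)F)[CH2:7]1`

Each of the two reactions drawn here, read from left to right, is a Diels-Alder reaction.

The single change between the two structures is the group on C9: the cyano member carries a cyano group there, the methyl member a methyl group. The rest of the drawing is common to both. Each diene is a chain of four carbons, C7, C9, C4 and C2, with double bonds C9-C7 and C2-C4. The partner, the same molecule in both reactions, is a vinyl ketone whose double bond C5-C8 bears a trifluoroacetyl group at C8. In both members two bonds form, C2-C5 and C7-C8, and no bond breaks outright. C2-C4, C9-C7 and C5-C8 each drop to a single bond, and C4-C9 rises to a double bond. C9 is an inner carbon of the diene and belongs to neither new bond; it is bonded directly to C7, so the varied group sits next to an atom that gains a bond. Each product is a cyclohexene, a six-membered ring of C2, C4, C9, C7, C8 and C5, with its ring double bond at C4-C9. The varied group remains on C9 and the trifluoroacetyl group on C8, a stereocentre as drawn, with C7 between them.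

No structure is optimised anew for either level: the geometries are those of B3LYP-D3(BJ)/def2-SVP; the numbers compared are electronic energies in the gas phase; the zero of both barriers is the separated molecules; two barriers that lie 1.0 kcal/mol or less apart count as too close to call. For the cyano member the barrier at B3LYP-D3(BJ)/def2-SVP is 6.3 kcal/mol, for the methyl member it is 3.0 kcal/mol: the methyl member has the lower one, by 3.3 kcal/mol. At B3LYP-D3(BJ)/def2-TZVP one finds a barrier of 11.1 kcal/mol for the cyano member and of 8.1 kcal/mol for the methyl member, a gap of 3.0 kcal/mol with the methyl member as the lower. Between B3LYP-D3(BJ)/def2-SVP and B3LYP-D3(BJ)/def2-TZVP the two barriers move by +4.8 kcal/mol (the cyano member) and +5.1 kcal/mol (the methyl member): the gap (the methyl member's barrier less the cyano member's) goes from -3.3 kcal/mol to -3.0 kcal/mol and so moves by 0.3 kcal/mol. Across 3,505 counted pairs of 3,749 reactions in this class, by size, the median move is 4.1 kcal/mol for a barrier and 0.3 kcal/mol for a gap, and eight gaps of ten move by 0.7 kcal/mol or less; 2,051 of the pairs have a gap that is called at B3LYP-D3(BJ)/def2-SVP: at B3LYP-D3(BJ)/def2-TZVP the order is kept in 1,809 of these, turned round in 2 and too close to call in 240; this pair is among those counted. When a further pair of the class is taken up, the gap at B3LYP-D3(BJ)/def2-SVP carries over to B3LYP-D3(BJ)/def2-TZVP as it is, within 0.7 kcal/mol in eight cases of ten; a single barrier is another matter: its median move, 4.1 kcal/mol, is at least twice the gap's, 0.3 kcal/mol; the 0.7 kcal/mol comes from the spread of the gaps' moves and holds nothing of the error of either level. This pair's gap moves by 0.3 kcal/mol, within the 0.7 kcal/mol that eight of ten keep; and the order stands: the lower barrier is the methyl member's at B3LYP-D3(BJ)/def2-SVP and at B3LYP-D3(BJ)/def2-TZVP.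

How often such an estimate holds was counted on some computed cases of the class; for further cases it may hold less often.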